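What changes, bond by bond, in the step `c1ccc([C:2]2=[N:5][C@H:4](c3ccoc3)[CH2:1]2)cc1>>c1ccc([C:2](/[N:5]=[CH:4]/c2ccoc2)=[CH2:1])cc1`, and what barrier does the calculation give for it?

C2 of the reactant `c1ccc([C:2]2=[N:5][C@H:4](c3ccoc3)[CH2:1]2)cc1` carries a phenyl ring, and C4 carries one hydrogen and a furan ring, bonded through a carbon that is not adjacent to the furan oxygen. C1, between them, is a methylene group, and N5 bears no substituent. C4 is the one stereocentre as drawn. As drawn, from left to right, this step is a four-electron ring opening of a 1-azetine.

The ring of the reactant has four atoms, C1, C2, N5 and C4, in that order. C2 and N5 share its one double bond, and its other three bonds are single. All four labelled atoms belong to this ring; the phenyl and furan rings are drawn unchanged on both sides of the arrow.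

C1-C4 breaks, and the ring opens at that point. C1-C2 rises to a double bond. N5-C4 rises to a double bond. C2-N5 drops to a single bond.

The product `[CH2:1]=[C:2](/[N:5]=[CH:4]/c1ccoc1)c1ccccc1` is an isomer of the reactant with no four-membered ring: an open chain runs from C1 through C2 and N5 to C4, with a new double bond at each end. C1 is now a terminal methylene end, C2 keeps the phenyl ring, and C4 bears the furan ring and its hydrogen and has ceased to be a stereocentre.

B3LYP-D3(BJ)/def2-SVP, gas phase, for energies, geometries and harmonic frequencies alike; in this class one molecule passes through the saddle point, and both barriers count from the reactant at its lowest located minimum. Added here is the change in zero-point energy, the energy that a molecule's vibrations keep even at absolute zero. The barrier goes from 27.1 kcal/mol in electronic energy to 25.4 kcal/mol with zero-point energy: by -1.7 kcal/mol. In the 329 reactions counted for this class the median correction is -1.8 kcal/mol, four in five from -2.1 kcal/mol to -1.5 kcal/mol. What to try on a further reaction of the class: take off 1.8 kcal/mol, allow a margin of 0.3 kcal/mol; at least four cases in five stayed inside that. Here: 25.3 kcal/mol with the median correction, 25.4 kcal/mol by the calculation: 0.1 kcal/mol apart, inside the margin.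

How often such an estimate holds was counted on some computed cases of the class; for further cases it may hold less often.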